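Bonds to make and break in `CC(=O)[C@@H:4]([C:1](C)=[O:5])[SiH:2](C)C>>CC(=O)/[CH:4]=[C:1](\C)[O:5][SiH:2](C)C`: Si2-O5 forms, Si2-C4 breaks. The step drawn here, read from left to right, is a 1,3-shift of a silyl group from carbon to oxygen. Left side: a diketone, with two acetyl groups on one central carbon, C4. C4 carries four partners: a hydrogen, the silicon Si2, the acetyl group that holds C1 and O5, and the second acetyl group. The two acetyl groups are identical as drawn; the labels just pick out the one that reacts. Si2 is the silicon of a dimethylsilyl group: two methyl groups, one hydrogen, and C4 as its fourth partner. C1 is a carbonyl carbon with a methyl group on it, double-bonded to O5. Right side: an open-chain silyl enol ether that also carries a ketone. O5 is now the oxygen between C1 and Si2, with two single bonds. C1-O5 drops to a single bond. C4-C1 rises to a double bond. On that double bond, C4 bears its hydrogen and the acetyl group, and C1 bears the methyl group and O5. The drawing puts the acetyl group and the methyl group on the same side of the double bond, with O5 on the side opposite the acetyl group. By reaction energy is meant the difference between the reactant and the product, each at its lowest located minimum; the geometries come from B3LYP-D3(BJ)/def2-SVP and stay the same at both levels; all energies are electronic energies in the gas phase. This step's reaction energy reads -13.1 kcal/mol at B3LYP-D3(BJ)/def2-SVP and -13.2 kcal/mol at ωB97M-V/def2-TZVP: a shift of -0.1 kcal/mol. Over 203 counted steps of this class, the shift has a median of -1.8 kcal/mol, eight of ten from -2.6 kcal/mol to -0.4 kcal/mol; among those counted, this step lies over that span. For a further step of this class, the class's rule gives its reaction energy at ωB97M-V/def2-TZVP as the one at B3LYP-D3(BJ)/def2-SVP less 1.8 kcal/mol, allowing 1.4 kcal/mol, as far as that span reaches from the median; it is the shift's spread that the margin measures: how near either level comes to the true value is another matter. For this step the rule yields -13.1 kcal/mol less 1.8 kcal/mol, that is -14.9 kcal/mol, against -13.2 kcal/mol at ωB97M-V/def2-TZVP, a gap of 1.7 kcal/mol, outside the margin.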